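Look at the board with me and read this step from left to right: `c1ccc(O[C@H]2C[C@@H:5]3[N:7]=[N:1][C@H:9]2[CH:6]=[N:2]3)cc1>>c1ccc(O[C@H]2C[CH:5]=[N:2][CH:6]=[CH:9]2)cc1.[N:1]#[N:7]`. The forecaster reasoned that the stability of dinitrogen should make this loss strongly downhill. What can you read off the drawing yourself? An azo bridge, N1 double bonded to N7, spans C5 and C9, and C9-N1 and N7-C5 are the two bonds that break. C5 has N2 as its neighbour in the ring, while C9 has C6. On the right, a six-membered ring keeps C5, N2, C6 and C9, and N1 and N7 leave as dinitrogen.

The step drawn here, read from left to right, is a retro-Diels-Alder loss of dinitrogen from the bridged adduct of an azine and an alkene or allene.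

How hard should that be? The forecaster reasoned that the barrier would be set by how far the two carbon-nitrogen bonds must stretch before the developing double bonds start paying back. Which bond should stretch further? The forecaster argued that lengthening C9-N1 would leave radical character on a carbon allylic to the imine, the more comfortable place. It expected C9-N1 to be the longer of the two at the transition state, with N7-C5 trailing but clearly stretched. And where should the saddle point lie along the path? The forecaster concluded that so exothermic a reaction should have an early transition state.

Now turn to the calculation, and begin with the geometry. The optimised reactant has C9-N1 at 1.51 Å at the reactant end of the path and N7-C5 at 1.51 Å. The saddle point of this path has a single imaginary frequency of 504i cm-1. What moves in that mode? Of the stretching of the two breaking bonds in the imaginary mode, C9-N1 makes up 51%, and of the stretching of the two breaking bonds in the imaginary mode, N7-C5 makes up 49%.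

Look at the first bond in the optimised saddle point, which has C9-N1 at 1.85 Å at the transition state. The forecast of 2.15 Å for C9-N1 is 0.30 Å longer than the calculated value. The second bond comes out with N7-C5 at 1.80 Å. The forecast of 2.00 Å for N7-C5 is 0.20 Å longer than the calculated value. C9-N1 at the transition state, 1.85 Å, is longer than N7-C5, 1.80 Å.

What does all this cost? You need a convention before any energy: unless something else is named, barriers are counted from the reactant at its lowest located minimum and given in electronic energy, in the gas phase, at ωB97M-V/def2-TZVP//B3LYP-D3(BJ)/def2-SVP. The step as a whole comes with a reaction energy that comes to -33.2 kcal/mol in electronic energy between the separate, relaxed molecules of the two sides at ωB97M-V/def2-TZVP//B3LYP-D3(BJ)/def2-SVP in the gas phase. And how high is the climb to the saddle point? One set of structures, the saddle point and the minima on both sides as optimised at B3LYP-D3(BJ)/def2-SVP, gives a barrier in electronic energy above the reactant at its lowest located minimum in the gas phase of 7.7 kcal/mol at B3LYP-D3(BJ)/def2-SVP, 7.2 kcal/mol at B3LYP/6-31G(d), 11.2 kcal/mol at M06-2X/6-31G(d), 10.6 kcal/mol at PBE0-D3(BJ)/def2-TZVP and 11.4 kcal/mol at ωB97M-V/def2-TZVP. The blind forecast of 27.0 kcal/mol for the barrier in electronic energy above the reactant at its lowest located minimum at ωB97M-V/def2-TZVP//B3LYP-D3(BJ)/def2-SVP in the gas phase lies 15.6 kcal/mol over the calculated value.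

Now put a continuum around the molecules. Going from the gas phase to the SMD (solvation model based on density) continuum model of toluene at B3LYP-D3(BJ)/def2-SVP, in electronic energy, raises the barrier, counted from the reactant at its lowest located minimum, by 1.2 kcal/mol. A second continuum comes next: going from the gas phase to the SMD (solvation model based on density) continuum model of acetonitrile at B3LYP-D3(BJ)/def2-SVP, in electronic energy, raises the barrier, counted from the reactant at its lowest located minimum, by 2.3 kcal/mol.

For the last question you need one more definition: by bond order is meant the Wiberg bond order in the IAO basis, by charge the IAO charge, at B3LYP-D3(BJ)/def2-SVP. How far have the bonds come at the saddle point? Here the bond order of C9-N1 at the transition state, 0.56, and that of N7-C5, 0.58, are about the same. In the departing bridge you see a bond order of 2.34 for N1-N7 at the transition state. The ring bonds show a bond order of 1.25 for C9-C6, a bond order of 1.27 for C5-N2 and a bond order of 1.58 for N2-C6.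

What about the charges on the bridge? The calculation has N1 with a charge of -0.10 e at the reactant end of the path and N1 with a charge of -0.06 e at the transition state. Its partner on the bridge has N7 with a charge of -0.11 e at the reactant end of the path and N7 with a charge of -0.07 e at the transition state.

Now follow the two breaking bonds along the path. Along the path C9-N1 and N7-C5 change together, and the path runs in one stage. The calculation also assigns a synchronicity of 0.97 at the transition state. C9-N1 and N7-C5 are about equally far along at the transition state. Put in percentages, C9-N1 has made 40% of its change in bond order at the transition state, and N7-C5 has made 37% of its change in bond order. The two breaking bonds have made 39% of their change in bond order on average. The blind forecast that the transition state would be early holds: this is an early transition state.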